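`[Au+:7]<-1(<-[C]2N(CCN2c2c(cc(cc2C)C)C)c2c(cc(C)cc2C)C)<-[C:5](C[NH:3][C:2](=[O:6])Cn2c3c(c(ccc3)-c3ccc(c(c3)O)O)oc2=[O:1])#[CH:4]1`

Next to Au7 sit the carbene carbon and the alkyne carbons C4 and C5, the terminal end of a side chain: `[Au+:7]<-1(<-[C]2N(CCN2c2c(cc(cc2C)C)C)c2c(cc(C)cc2C)C)<-[C:5](C[NH:3][C:2](=[O:6])Cn2c3c(c(ccc3)-c3ccc(c(c3)O)O)oc2=[O:1])#[CH:4]1>>[Au:7](<-[C]1N(CCN1c1c(C)cc(C)cc1C)c1c(cc(C)cc1C)C)/[CH:4]=[C:5]1/[O:6][C:2](Cn2c(oc3c2cccc3-c2cc(O)c(cc2)O)=[O:1])=[NH+:3]C1`. At the start Au7 carries a dimesityl imidazolidinylidene carbene. An arrow in the drawing marks a ligand atom that lends electrons to the metal, and neighbouring carbons with arrows are held side-on as one unit. C5 carries a methylene group joined to the nitrogen of a secondary amide, and that nitrogen holds H3. The amide carbon C2 bears O6 and a further methylene group, which leads to the ring nitrogen of a benzoxazolone. The carbonyl oxygen of that unit is O1, and its benzene ring carries a dihydroxyphenyl group. In the end structure Au7 sits on C4 of a vinyl unit, C5 and O6 belong to a new oxazolinium ring with C2, and H3 stays on nitrogen. What happens here is the closure of a five-membered ring by an amide oxygen on a gold-bound alkyne. By the drawing, C5-O6 forms while Au7-C5 breaks. A neural network potential named OrbMol v2 supplied both energies and geometries. The system bears a single positive charge, and no counterion was included.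

The forecaster saw the drawing, the kind of step, the method and a note on the starting form, and no number. The forecaster reasoned that the cationic gold, holding the terminal alkyne side-on, drew electron density from it and left C5 electrophilic. O6 was taken to reach this internal carbon while gold slipped toward C4 and ended as a sigma-bound vinyl, an outcome suited to the short methylene tether and needing little rotation of the amide. Nitrogen donation fed the amide oxygen and made it a good neutral nucleophile, and the mesityl groups were judged to shield the metal without hindering the attack, while the strongly donating carbene slightly tempered activation of the alkyne yet stabilised the vinyl gold end. Ring strain and bending of the alkyne were thought to make up most of the barrier, which was pictured as modest, and perhaps somewhat greater if a folded contact in the start had to be broken. The forecaster judged that the exchange of a pi bond for a carbon-oxygen sigma bond and a strong gold-carbon sigma bond, with the charge spread over the oxazolinium unit, made the step clearly exothermic. The saddle point was accordingly placed early to middling, with C5 and O6 still far apart and Au7-C5 stretched by slippage.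

OrbMol v2 imitates ωB97M-V/def2-TZVPD; a small network taught at this level on like steps corrected the electronic energies. Zero-point energy is left out of the electronic energies. Counting starts at the starting minimum, with gas-phase electronic energy, if nothing else is said. The closure passes over a 13.8 kcal/mol barrier in electronic energy. The path was followed from one starting conformer. The guess for the barrier in electronic energy, 10.0 kcal/mol, turned out 3.8 kcal/mol too low. The second minimum sits 6.5 kcal/mol above the first in electronic energy. For the end minus the start in electronic energy the guess came to -17.0 kcal/mol, 23.5 kcal/mol too low. The thermal terms stem from the uncorrected potential. The same step carries 14.7 kcal/mol as the free energy of activation at 298 K and one atmosphere (low modes treated after Grimme), and in free energy at 298 K the end lies at 8.8 kcal/mol against the start.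

C5-O6 goes from 1.92 Å at the transition state to 1.49 Å in the second minimum. The forecast of 2.05 Å for C5-O6 in the transition state lay 0.13 Å too long. At the transition state Au7-C5 reads 2.71 Å; it is 2.28 Å in the first minimum and 2.91 Å in the second minimum. For Au7-C5 at the saddle point the forecast stood at 2.60 Å, 0.11 Å too short. Au7-C4 is 2.22 Å in the first minimum, 2.09 Å in the transition state and 2.05 Å in the second minimum. The angle Au7-C4-C5 moves from 77° through 105° in the transition structure to 119°. C4-C5 is 1.26 Å at the saddle point, against 1.22 Å in the first minimum and 1.31 Å in the second minimum. In the first minimum O6-C2 is 1.21 Å, at the transition state 1.25 Å, in the second minimum 1.29 Å. The contact H3···O1 is 3.6 Å in the first minimum, 2.3 Å in the transition structure and 2.3 Å in the second minimum.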